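How high is the barrier of this step, and what does its transition state look like?

Let us begin with what a forecaster could see before any calculation, and with what stayed hidden. The forecaster had the structures, the bonds that change, the level and the medium, and it knew what was being asked. It had no number from the calculation, so every energy and every distance lay out of sight. Here is the step as it was presented: `C[C:5]([CH3:9])=[C:2](C)/[CH:6]=[N:3]/c1ccncc1>>C[C:5](=[CH2:9])/[C:2](C)=[CH:6]\[NH:3]c1ccncc1`.

The step drawn here, read from left to right, is a [1,5] sigmatropic shift of hydrogen from a methyl group, cis to the imine carbon and facing the lone pair of nitrogen, to the nitrogen of a 1-azadiene, giving a dienamine.

Read the labels along the chain, as anyone can from the drawing. H9 sits on the methyl carbon C9, and C9 is joined to C5. C5 is doubly bonded to C2, C2 is singly bonded to C6, and C6 is doubly bonded to N3, which carries the pyridyl ring. C5 and C2 each bear a further methyl group. As drawn, the H9-C9 bond breaks and the H9-N3 bond forms. In the same step the double bonds move: C9-C5 rises to a double bond, C5-C2 drops to a single bond, C2-C6 rises to a double bond, and C6-N3 drops to a single bond.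

The next lines retell what the forecaster thought. The forecaster pictured H9 shared almost equally between C9 and N3 at the transition state. The forecaster reasoned that nitrogen would be somewhat better than carbon at accepting the hydrogen. It reasoned that the product would not be strongly stabilized relative to the conjugated imine. The forecaster concluded that the transition state should be central. It guessed one length for H9-C9 and another for H9-N3 at that point. The forecaster reasoned that a nitrogen acceptor and alkyl donors would shape the barrier, and it guessed a single value in electronic energy.

Now to the calculation, beginning with the transition state that it locates. This structure has a single imaginary frequency of 1812i cm-1, and the path has a single stage.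

Start with the bond that breaks, which shows an H9-C9 distance of 1.10 Å at the reactant end of the path and then an H9-C9 distance of 1.38 Å at the transition state. The forecast of 1.40 Å for H9-C9 was 0.02 Å too long, which counts as a hit.

Turn to the bond that forms, where the optimised structure has an H9-N3 distance of 1.34 Å. The forecast of 1.32 Å for H9-N3 was 0.02 Å too short, which counts as a hit. The finished bond comes out with an H9-N3 distance of 1.02 Å at the product end of the path.

Distances tell only part of the story, so let us add bond orders and charges, and here a definition is needed: by bond order is meant the Wiberg bond order in the IAO basis, by charge the IAO charge, at B3LYP-D3(BJ)/def2-SVP. Around the migrating hydrogen stand an H9-N3 bond order of 0.43 at the transition state and an H9-C9 bond order of 0.46. Along the chain, the two bonds drawn single in the reactant reach a C9-C5 bond order of 1.34 and a C2-C6 bond order of 1.37. The two drawn double there carry a C5-C2 bond order of 1.38 and a C6-N3 bond order of 1.45.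

The charges on the moving atom are worth a look as well: the calculation places a charge of 0.16 e on H9 at the reactant end of the path and a charge of 0.22 e on H9 at the transition state. The atom it leaves has a charge of -0.39 e on C9 at the reactant end of the path and a charge of -0.45 e on C9 at the transition state. The atom it reaches has a charge of -0.28 e on N3 at the reactant end of the path and a charge of -0.25 e on N3 at the transition state.

How far has each bond come? H9-N3 has covered 48% of the way to its product bond order, and H9-C9 has covered 52% of the way to its product bond order. The two forming and breaking bonds have made 50% of their change in bond order on average, and the computed structure has a synchronicity of 0.96 at the transition state. The imaginary mode can be split up too: H9-N3 makes up 53% of the stretching of the two forming and breaking bonds in the imaginary mode, and H9-C9 makes up 47% of the stretching of the two forming and breaking bonds in the imaginary mode. H9-C9 and H9-N3 are about equally far along at the transition state. The blind forecast that the transition state would be central holds: this is a central transition state.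

Energy remains, and the convention for it comes here: unless something else is named, barriers are counted from the reactant at its lowest located minimum and given in electronic energy, in the gas phase, at ωB97M-V/def2-TZVP//B3LYP-D3(BJ)/def2-SVP. Between the two ends of the step, the calculation has a reaction energy of -1.1 kcal/mol in electronic energy between the reactant and the product, each at its lowest located minimum at ωB97M-V/def2-TZVP//B3LYP-D3(BJ)/def2-SVP in the gas phase. A continuum medium is the next thing to try. At B3LYP-D3(BJ)/def2-SVP, in electronic energy, the SMD (solvation model based on density) continuum model of acetonitrile in place of the gas phase moves the barrier, counted from the reactant at its lowest located minimum, by 0.1 kcal/mol: the two values count as about the same. At B3LYP-D3(BJ)/def2-SVP, in electronic energy, the SMD (solvation model based on density) continuum model of toluene in place of the gas phase moves the barrier, counted from the reactant at its lowest located minimum, by 0.1 kcal/mol: the two values count as about the same.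

Finally, take the height of the climb across the functionals. The barrier in electronic energy above the reactant at its lowest located minimum in the gas phase, always with the saddle point and the minima on both sides as optimised at B3LYP-D3(BJ)/def2-SVP, comes to 23.0 kcal/mol at B3LYP-D3(BJ)/def2-SVP, 26.7 kcal/mol at M06-2X/6-311+G(d,p), 21.1 kcal/mol at PBE0-D3(BJ)/def2-SVP, 26.4 kcal/mol at ωB97X-D/6-311+G(d,p) and 27.5 kcal/mol at ωB97M-V/def2-TZVP. The blind forecast of 34.0 kcal/mol for the barrier in electronic energy above the reactant at its lowest located minimum at ωB97M-V/def2-TZVP//B3LYP-D3(BJ)/def2-SVP in the gas phase was 6.5 kcal/mol too high.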